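How high is the barrier for this amide to swing over, and can we estimate it from the drawing before any number arrives? Here is our molecule: `FC(F)(c1cc(nn1-c1cc[c:9]([cH:3]c1)[NH:4][C:2]([c:1]1[cH:8][nH]c[n:6]1)=[O:7])C(F)(F)F)F`. Both geometries and energies were obtained with OrbMol v2, a neural network potential. We read the moving part first: the bond C2-N4 joins the carbonyl carbon, which carries O7, to the amide nitrogen, which carries H4. No bond forms or breaks: this is a turn about the bond from carbon to nitrogen of an N-aryl amide. On the carbonyl side, C2 is bonded to C1 of an imidazole ring, and that ring places its nitrogen N6 next to C1, while its other nitrogen carries a hydrogen. On the nitrogen side, N4 is bonded to C9 of a benzene ring, and opposite C9 that ring holds a pyrazole, joined through a ring nitrogen and carrying trifluoromethyl groups.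

The drawing leaves several things open, and we put them to ourselves in turn. Which atom shares the side of O7 at each end of the swing? How far does the bond C2-N4 stretch at the top? Do the bonds at N4 stay in a plane there, or do they fold? Does H4 stay beside N6, or does it leave? Does the benzene ring sit still while the amide turns? And what does the whole trip cost?

We begin with the atoms that trade places around the carbonyl. The side of O7 is held by C9 in the first minimum and by H4 in the second minimum. At the saddle point the torsion angle O7-C2-N4-H4 comes to 109°; it is about 180° in the first minimum and about 5° in the second minimum. The dihedral angle O7-C2-N4-C9 runs from about 0° through -120° in the transition state to about -160°. At the transition state C9 and H4 straddle the carbonyl plane and lean away from O7. Next we look at the bond that carries the motion and at the atoms on its ends. C2-N4 stands at 1.44 Å at the transition state, against 1.37 Å in the first minimum and 1.37 Å in the second minimum. At the transition state the sum of the three bond angles at N4 comes to about 340°; it is 360° in the first minimum and 359° in the second minimum. At the transition state C2-O7 measures 1.20 Å; it is 1.22 Å in the first minimum and 1.22 Å in the second minimum. Now we turn to the imidazole neighbour. The distance H4···N6 stands at 2.9 Å at the transition state, against 2.2 Å in the first minimum and 3.9 Å in the second minimum. In the first minimum the departure from flat about C2-C1 is about 0°, at the saddle point about 10°, in the second minimum about 20°. Then we check the benzene ring. A turn about N4-C9 comes with the motion. At the transition state the twist about N4-C9 (zero when flat) comes to about 40°; it is about 5° in the first minimum and about 45° in the second minimum.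

Now we write the energy ledger on the board. Barriers start from the starting minimum, as gas-phase electronic energy, except where stated. The climb costs an 18.1 kcal/mol barrier in electronic energy and a free energy barrier of 17.7 kcal/mol at 298 K (low modes treated after Grimme). The path began from one starting conformer. The second minimum sits 8.3 kcal/mol above the first in electronic energy. In free energy at 298 K, end minus start is 7.7 kcal/mol. The potential aims to copy ωB97M-V in def2-TZVPD. We add one last entry to the ledger, 9.8 kcal/mol in electronic energy for the reverse step. Just one of the two ways over the top was followed.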